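What has to be made here, and what has to give way? The step as drawn is `N#CC[C:8]#[N+:1][S-:3].COC[C:7](c1ncco1)=[O:9]>>COC[C@:7]1(c2ncco2)[C:8](CC#N)=[N:1][S:3][O:9]1`. Two bonds form: C8-C7 and S3-O9. No bond is drawn as breaking, but C7-O9 drops to a single bond, and C8-N1, drawn triple in the reactant, is drawn double in the product. As drawn, from left to right, this step is a 1,3-dipolar cycloaddition of a nitrile sulfide to a carbonyl group. This way round is computed here as a rival to the other one; whether partners of these two kinds take it in an experiment is not said here.

Take the structures first. In the reactant on the left, N1 carries a formal positive charge and S3 a formal negative one, and C8 bears the cyanomethyl group. The carbonyl carbon C7 bears a methoxymethyl group and an oxazole ring, and both stay on it in the product. The new ring holds C7, C8, N1, S3 and O9, five atoms as drawn.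

What has to be known next is the height of the barrier, and how far that number differs from one level to another. The saddle point and the minima on both sides were optimised at B3LYP-D3(BJ)/def2-SVP, and every other level here is a single point on those structures. Barriers are counted from the separated molecules; unless something else is named they are given in electronic energy, in the gas phase, at B3LYP-D3(BJ)/def2-SVP. How high is the saddle point, then? The calculation finds a barrier of 5.1 kcal/mol in electronic energy above the separated molecules at B3LYP-D3(BJ)/def2-SVP in the gas phase. And where do the two sides of the reaction lie? For them the computed figure is a reaction energy of -23.2 kcal/mol in electronic energy between the separate, relaxed molecules of the two sides at B3LYP-D3(BJ)/def2-SVP in the gas phase.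

Is that barrier tied to one functional? Two levels keep the basis set of the geometry and change the functional. The first of them yields a barrier of 3.9 kcal/mol in electronic energy above the separated molecules at PBE0-D3(BJ)/def2-SVP//B3LYP-D3(BJ)/def2-SVP in the gas phase. For the two sides it yields a reaction energy of -29.7 kcal/mol in electronic energy between the separate, relaxed molecules of the two sides at PBE0-D3(BJ)/def2-SVP//B3LYP-D3(BJ)/def2-SVP in the gas phase. Going from B3LYP-D3(BJ)/def2-SVP to PBE0-D3(BJ)/def2-SVP//B3LYP-D3(BJ)/def2-SVP, in electronic energy in the gas phase, lowers the barrier, counted from the separated molecules, by 1.2 kcal/mol. The second yields a barrier of 8.6 kcal/mol in electronic energy above the separated molecules at ωB97X-D/def2-SVP//B3LYP-D3(BJ)/def2-SVP in the gas phase. Its figure for the two sides is a reaction energy of -28.1 kcal/mol in electronic energy between the separate, relaxed molecules of the two sides at ωB97X-D/def2-SVP//B3LYP-D3(BJ)/def2-SVP in the gas phase. Going from B3LYP-D3(BJ)/def2-SVP to ωB97X-D/def2-SVP//B3LYP-D3(BJ)/def2-SVP, in electronic energy in the gas phase, raises the barrier, counted from the separated molecules, by 3.5 kcal/mol.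

What of the basis set? Two levels keep the functional of the geometry and change the basis set. One of them has a barrier of 6.3 kcal/mol in electronic energy above the separated molecules at B3LYP-D3(BJ)/6-31G(d)//B3LYP-D3(BJ)/def2-SVP in the gas phase, and beside it stands a reaction energy of -23.5 kcal/mol in electronic energy between the separate, relaxed molecules of the two sides at B3LYP-D3(BJ)/6-31G(d)//B3LYP-D3(BJ)/def2-SVP in the gas phase. Going from B3LYP-D3(BJ)/def2-SVP to B3LYP-D3(BJ)/6-31G(d)//B3LYP-D3(BJ)/def2-SVP, in electronic energy in the gas phase, raises the barrier, counted from the separated molecules, by 1.2 kcal/mol. The other has a barrier of 9.5 kcal/mol in electronic energy above the separated molecules at B3LYP-D3(BJ)/def2-TZVP//B3LYP-D3(BJ)/def2-SVP in the gas phase, and beside it stands a reaction energy of -22.4 kcal/mol in electronic energy between the separate, relaxed molecules of the two sides at B3LYP-D3(BJ)/def2-TZVP//B3LYP-D3(BJ)/def2-SVP in the gas phase. Going from B3LYP-D3(BJ)/def2-SVP to B3LYP-D3(BJ)/def2-TZVP//B3LYP-D3(BJ)/def2-SVP, in electronic energy in the gas phase, raises the barrier, counted from the separated molecules, by 4.4 kcal/mol.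

One more level remains, and the same questions apply to it. Its barrier comes out as a barrier of 16.8 kcal/mol in electronic energy above the separated molecules at B3LYP/6-31G(d)//B3LYP-D3(BJ)/def2-SVP in the gas phase. For the two sides there is a reaction energy of -12.7 kcal/mol in electronic energy between the separate, relaxed molecules of the two sides at B3LYP/6-31G(d)//B3LYP-D3(BJ)/def2-SVP in the gas phase. Going from B3LYP-D3(BJ)/def2-SVP to B3LYP/6-31G(d)//B3LYP-D3(BJ)/def2-SVP, in electronic energy in the gas phase, raises the barrier, counted from the separated molecules, by 11.7 kcal/mol. Outside that comparison, ωB97M-V/def2-TZVP, which benchmarks usually find more accurate, gives this step a reaction energy of -34.7 kcal/mol on the same geometries. ωB97M-V/def2-TZVP also gives this step a barrier of 9.8 kcal/mol, though there it is not clearly the better level.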